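Look first at the ring of five reacting atoms at the saddle point of this step, `CCOC(=O)[C:7]#[N+:9][O-:5].C1CC1[C:4]#[CH:2]>>CCOC(=O)[c:7]1[n:9][o:5][cH:2][c:4]1C1CC1`: C7, N9 and O5 come from the molecule that carries the ester group, C2 and C4 from the alkyne. What can you read off the drawing? C7 holds the ester group and is bonded to N9, and N9 is bonded to O5. C4 holds the three-membered ring, while C2 is the end of the alkyne that carries hydrogen. Which bonds must form? Two of them: C7-C4 and O5-C2. In the product these atoms make up a new ring of five.

The step drawn here, read from left to right, is a 1,3-dipolar cycloaddition of a nitrile oxide to an alkyne.

Where do the structures come from? The saddle point and the minima on both sides were optimised at B3LYP-D3(BJ)/def2-SVP in the gas phase, and every other level you meet here is a single point on those structures. So two questions are open. How high is the barrier at the geometry's own level, and what does each single point give?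

One convention for all that comes: energies are given in electronic energy at B3LYP-D3(BJ)/def2-SVP in the gas phase and a barrier is counted from the separated molecules, unless something else is named.

For the optimised structures, the calculation finds a 10.3 kcal/mol barrier in electronic energy above the separated molecules at B3LYP-D3(BJ)/def2-SVP in the gas phase. Now hold the structures still and go through the single points, one at a time. The first of them yields a 14.3 kcal/mol barrier in electronic energy above the separated molecules at B3LYP/6-31G(d)//B3LYP-D3(BJ)/def2-SVP in the gas phase. Add the dispersion term to that level's name and you have an 8.3 kcal/mol barrier in electronic energy above the separated molecules at B3LYP-D3(BJ)/6-31G(d)//B3LYP-D3(BJ)/def2-SVP in the gas phase. Next stands a 10.8 kcal/mol barrier in electronic energy above the separated molecules at PBE0-D3(BJ)/def2-SVP//B3LYP-D3(BJ)/def2-SVP in the gas phase. The last single point brings a 14.9 kcal/mol barrier in electronic energy above the separated molecules at ωB97M-V/def2-TZVP//B3LYP-D3(BJ)/def2-SVP in the gas phase.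

What about the two ends of the step? The optimised structures give a reaction energy of -82.1 kcal/mol in electronic energy between the separate, relaxed molecules of the two sides at B3LYP-D3(BJ)/def2-SVP in the gas phase. In the same sequence, the first single point brings a reaction energy of -79.8 kcal/mol in electronic energy between the separate, relaxed molecules of the two sides at B3LYP/6-31G(d)//B3LYP-D3(BJ)/def2-SVP in the gas phase. The second has a reaction energy of -86.1 kcal/mol in electronic energy between the separate, relaxed molecules of the two sides at B3LYP-D3(BJ)/6-31G(d)//B3LYP-D3(BJ)/def2-SVP in the gas phase. The third comes to a reaction energy of -90.0 kcal/mol in electronic energy between the separate, relaxed molecules of the two sides at PBE0-D3(BJ)/def2-SVP//B3LYP-D3(BJ)/def2-SVP in the gas phase. The fourth yields a reaction energy of -85.8 kcal/mol in electronic energy between the separate, relaxed molecules of the two sides at ωB97M-V/def2-TZVP//B3LYP-D3(BJ)/def2-SVP in the gas phase.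

How large is each shift of the barrier, then, and in which direction? Go back to the start of the sequence: set against B3LYP-D3(BJ)/def2-SVP, B3LYP/6-31G(d)//B3LYP-D3(BJ)/def2-SVP raises the barrier, counted from the separated molecules, by 4.0 kcal/mol; both barriers are in electronic energy in the gas phase. For the second single point, set against B3LYP-D3(BJ)/def2-SVP, B3LYP-D3(BJ)/6-31G(d)//B3LYP-D3(BJ)/def2-SVP lowers the barrier, counted from the separated molecules, by 2.0 kcal/mol; both barriers are in electronic energy in the gas phase. With the third, set against B3LYP-D3(BJ)/def2-SVP, PBE0-D3(BJ)/def2-SVP//B3LYP-D3(BJ)/def2-SVP moves the barrier, counted from the separated molecules, by 0.5 kcal/mol: the two values count as about the same; both barriers are in electronic energy in the gas phase. And for the fourth, set against B3LYP-D3(BJ)/def2-SVP, ωB97M-V/def2-TZVP//B3LYP-D3(BJ)/def2-SVP raises the barrier, counted from the separated molecules, by 4.6 kcal/mol; both barriers are in electronic energy in the gas phase.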